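`O=S(=O)(c1ccccc1)[C:5]([CH:3]=[CH2:9])=[CH2:6].FC(F)[CH:4]=[O:7]`

Let us look at what stands on the board. C5 carries the sulfonyl group with its phenyl ring and is joined to C6, a methylene end, and to C3. C3 holds one hydrogen and is joined to C9, the other methylene end. On the aldehyde, C4 carries the difluoromethyl group and is double-bonded to O7. We write the step out as `O=S(=O)(c1ccccc1)[C:5]([CH:3]=[CH2:9])=[CH2:6].FC(F)[CH:4]=[O:7]>>O=S(=O)(c1ccccc1)[C:5]1=[CH:3][CH2:9][C@@H:4](C(F)F)[O:7][CH2:6]1`.

The step drawn here, read from left to right, is a hetero-Diels-Alder reaction of a diene with a heterodienophile.

Two bonds form, C9-C4 and C6-O7, and the drawn product is a six-membered ring that contains O7. C3-C5 rises to a double bond, while C9-C3, C5-C6 and C4-O7 drop to a single bond.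

From these structures one would expect the sulfonyl group to pull electron density out of the diene. The forecaster reasoned that the difluoromethyl group would make the aldehyde a stronger acceptor. It thought that this would do nothing to help the diene donate. The forecaster concluded that an electron-poor diene meeting an electron-poor dienophile should face a higher barrier than the unsubstituted pair would. The forecaster judged that trading two pi bonds for two sigma bonds and a new ring would be clearly downhill. It reasoned that the strong carbonyl pi bond would keep the gain below that of an all-carbon cycloaddition.

Turning to the calculation, the level is ωB97M-V/def2-TZVP//B3LYP-D3(BJ)/def2-SVP in the gas phase, the energies are given in electronic energy and a barrier is counted from the separated molecules, unless something else is named. The transition state is exo, and its reacting atoms form a ring of six atoms. The climb to it comes to a barrier of 16.3 kcal/mol at ωB97M-V/def2-TZVP//B3LYP-D3(BJ)/def2-SVP in the gas phase, in electronic energy, above the separated molecules. On the height of that climb, the blind forecast of 23.0 kcal/mol for the barrier in electronic energy above the separated molecules at ωB97M-V/def2-TZVP//B3LYP-D3(BJ)/def2-SVP in the gas phase proved 6.7 kcal/mol too high.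

Now we ask what kind of energy we are quoting. Zero-point energy is the vibrational energy that a molecule keeps even at absolute zero. Carrying that term along, we reach a barrier of 18.5 kcal/mol at ωB97M-V/def2-TZVP//B3LYP-D3(BJ)/def2-SVP in the gas phase, in electronic energy with zero-point energy, above the separated molecules. Enthalpy comes next, with a barrier of 17.5 kcal/mol at ωB97M-V/def2-TZVP//B3LYP-D3(BJ)/def2-SVP in the gas phase, in enthalpy, above the separated molecules. Free energy brings a barrier of 32.2 kcal/mol at ωB97M-V/def2-TZVP//B3LYP-D3(BJ)/def2-SVP in the gas phase, in free energy (harmonic, 1 atm), above the separated molecules. Changing the treatment of the low modes, we write a barrier of 33.0 kcal/mol at ωB97M-V/def2-TZVP//B3LYP-D3(BJ)/def2-SVP in the gas phase, in free energy (low modes after Grimme, 1 atm), above the separated molecules. Moving the standard state from the harmonic value, we have a barrier of 30.3 kcal/mol at ωB97M-V/def2-TZVP//B3LYP-D3(BJ)/def2-SVP in the gas phase, in free energy (harmonic, 1 M), above the separated molecules.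

We keep the geometries now and turn to the method. One set of structures, the saddle point and the minima on both sides as optimised at B3LYP-D3(BJ)/def2-SVP, gives a barrier in electronic energy above the separated molecules in the gas phase of 9.4 kcal/mol at B3LYP-D3(BJ)/def2-SVP, 16.1 kcal/mol at B3LYP/6-31G(d), 8.2 kcal/mol at B3LYP-D3(BJ)/6-31G(d), 16.3 kcal/mol at M06-2X/def2-TZVP and 16.3 kcal/mol at ωB97M-V/def2-TZVP.

A continuum medium comes at the end of this part. Going from the gas phase to a conductor-like polarizable continuum model of acetonitrile at B3LYP-D3(BJ)/def2-SVP, in electronic energy, raises the barrier, counted from the separated molecules, by 1.1 kcal/mol.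

Now to where the step leads. The path ends with a -30.3 kcal/mol reaction energy at ωB97M-V/def2-TZVP//B3LYP-D3(BJ)/def2-SVP in the gas phase, in electronic energy, between the minima at the two ends of the path. The blind forecast of -21.0 kcal/mol for the reaction energy in electronic energy between the separate, relaxed molecules of the two sides at ωB97M-V/def2-TZVP//B3LYP-D3(BJ)/def2-SVP in the gas phase proved 15.2 kcal/mol too high.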